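Question: which bonds change when this ester rearranges, and what barrier does the step have?

In the reaction as drawn, `CC(C)(C)OC(=O)[C:3]#[C:8][CH2:6][O:7][CH:9]=[CH2:2]>>CC(C)(C)OC(=O)[C:3]([CH2:2][CH:9]=[O:7])=[C:8]=[CH2:6]`, a tert-butyl ester group sits on C3, one end of the alkyne. The other alkyne carbon, C8, is joined to the methylene carbon C6, which bears two hydrogens. C6 is also joined to the ether oxygen O7. O7 carries a vinyl group: C9 is the carbon joined to O7 and bears one hydrogen, and C2 is the terminal methylene carbon of that group, with two hydrogens. The reactant is therefore `[CH2:2]=[CH:9][O:7][CH2:6][C:8]#[C:3]C(=O)OC(C)(C)C`, an open chain with an alkyne and a vinyl ether linked through C6.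

The step drawn here, read from left to right, is a propargyl Claisen-type [3,3]-sigmatropic rearrangement to an allene.

The atoms that take part are C2, C9, O7, C6, C8 and C3, which lie in that order along the chain. The two ends of this stretch, C2 and C3, are unbonded in the reactant. One bond forms and one bond breaks: C2-C3 forms, and O7-C6 breaks. At the saddle point, these reacting atoms form a ring of six atoms. The remaining four bonds of the stretch change their order. C9-O7 rises to a double bond, and C2-C9 drops to a single bond. C6-C8 rises to a double bond, and C8-C3 drops from a triple to a double bond. No bond of the tert-butyl ester group changes.

The product, `[CH2:6]=[C:8]=[C:3]([CH2:2][CH:9]=[O:7])C(=O)OC(C)(C)C`, has two new features: an aldehyde group at C9, tied through the methylene carbon C2 to C3, and a terminal allene running from C3 through C8 to C6. C3 now bears the ester group, C2 and its double bond to C8.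

Both barriers count from the reactant at its lowest located minimum, at B3LYP-D3(BJ)/def2-SVP, with geometries and harmonic frequencies of that level, as an ideal gas at 298.15 K and 1 atm; in this class one molecule passes through the saddle point. Added here are the changes in zero-point energy and thermal enthalpy and the entropy term, which is minus the temperature times the change in entropy. A correction of -0.6 kcal/mol leads from 26.9 kcal/mol in electronic energy to 26.3 kcal/mol in free energy. Over 177 counted reactions of the class: a median of -0.6 kcal/mol, -1.4 kcal/mol to +0.5 kcal/mol for four in five; here it lies inside that range. What to try on a further reaction of the class: take off 0.6 kcal/mol, allow a margin of 1.1 kcal/mol; at least four cases in five stayed inside that. 26.9 kcal/mol less 0.6 kcal/mol leaves 26.3 kcal/mol; computed: 26.3 kcal/mol; the gap, 0.0 kcal/mol, lies inside the margin.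

How often such an estimate holds was counted on some computed cases of the class; for further cases it may hold less often.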